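`COC[CH2:9][CH:7]=O`

You asked: if the group on C9 of these aldehydes is changed, what happens to the barrier for shedding dihydrogen and ending up with a ketene?

Let us start with the drawings and with what sits on the reacting atoms. Each reactant is an aldehyde. C7 is the carbonyl carbon and carries H7, and its neighbour C9 carries H9, a second hydrogen and the group that varies. The four reactants are the methoxymethyl member, `COCCC=O`, the 1-hydroxyethyl member, `C[C@@H](O)CC=O`, the dimethylamino member, `CN(C)CC=O`, and the hydroxymethyl member, `O=CCCO`. All four run the same step, and one written out with its labels will serve for the rest: `COC[CH2:9][CH:7]=O>>COC[CH:9]=[C:7]=O.[H][H]`. In that step H9-H7 forms, C9-H9 breaks and C7-H7 breaks, while C9-C7 rises to a double bond. The reacting atoms H9, H7, C7 and C9 form a ring of four atoms at the transition state.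

The drawings fall into two groups. In the dimethylamino member a nitrogen is bonded directly to C9, and that nitrogen bears two methyl groups. In the other three a saturated carbon is bonded to C9, and an oxygen is bonded to that carbon. Within this group the oxygen of the methoxymethyl member bears a methyl group, whereas the 1-hydroxyethyl and hydroxymethyl members carry a hydroxyl group. The 1-hydroxyethyl member also has a methyl group on the carbon attached to C9.

What can be said from the drawings alone? Here is what a forecaster expected from the structures. The forecaster reasoned that the nitrogen lone pair of the dimethylamino member would conjugate with the forming carbon-carbon double bond and the carbonyl, but it was mistaken about the carbonyl, whose π bond in a ketene lies at right angles to the carbon-carbon π bond. It expected that this supposed push-pull stabilization would put that member below the other three. The forecaster argued that the methoxymethyl member would come next, because it would have no hydroxyl proton to reach the carbonyl oxygen in the reactant. The forecaster thought that the hydroxyl of the other two members would reach that oxygen, and that this contact would weaken as C7 straightened. The forecaster reasoned that such a contact would stabilize the reactant more than the transition state, and that the barrier would rise. The forecaster judged that the extra methyl of the 1-hydroxyethyl group would give some support to the developing unsaturation at C9, and that the hydroxymethyl member would stand highest.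

Now for the heights of the barriers. What follows is electronic energy at ωB97M-V/def2-TZVP on geometries from B3LYP-D3(BJ)/def2-SVP in the gas phase wherever nothing else is named, with each barrier counted from the minimum at the reactant end of the path. The blind forecast that the barriers would rise in the order the dimethylamino member, the methoxymethyl member, the 1-hydroxyethyl member and the hydroxymethyl member holds as far as the calculation tells them apart: in rising order of the barrier in electronic energy above the minimum at the reactant end of the path at ωB97M-V/def2-TZVP//B3LYP-D3(BJ)/def2-SVP in the gas phase: the dimethylamino member, 82.7 kcal/mol; the hydroxymethyl member, 84.5 kcal/mol, and the methoxymethyl member, 84.6 kcal/mol, and the 1-hydroxyethyl member, 85.3 kcal/mol, about the same. Across the four members the calculation spans a range of 2.6 kcal/mol between the lowest and the highest value of the barrier in electronic energy above the minimum at the reactant end of the path at ωB97M-V/def2-TZVP//B3LYP-D3(BJ)/def2-SVP in the gas phase in the series. A second span belongs beside it: a range of 3.6 kcal/mol between the lowest and the highest value of the barrier in electronic energy above the minimum at the reactant end of the path at B3LYP-D3(BJ)/def2-SVP in the gas phase in the series.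

Which other quantity changes from member to member? Take the reaction energy of the step. In rising order of the reaction energy in electronic energy between the minima at the two ends of the path at ωB97M-V/def2-TZVP//B3LYP-D3(BJ)/def2-SVP in the gas phase: the methoxymethyl member, 33.5 kcal/mol; the 1-hydroxyethyl member, 34.8 kcal/mol, and the hydroxymethyl member, 34.9 kcal/mol, about the same; the dimethylamino member, 37.1 kcal/mol.

Next comes the question of how far each bond has travelled at the saddle point. Here by bond order is meant the Wiberg bond order in the IAO basis, by charge the IAO charge, at B3LYP-D3(BJ)/def2-SVP. Looking at the transition state as a whole, the transition state is central in all four members. Take the bonds one at a time, beginning with C9-H9, the bond that breaks at C9. In rising order of the share of its change in bond order that C9-H9 has made at the transition state: the 1-hydroxyethyl member, 71%; the hydroxymethyl member, 78%, and the methoxymethyl member, 78%, about the same; the dimethylamino member, 84%. The other breaking bond is C7-H7: in rising order of the share of its change in bond order that C7-H7 has made at the transition state: the hydroxymethyl member, 36%, and the methoxymethyl member, 36%, about the same; the dimethylamino member, 43%, and the 1-hydroxyethyl member, 46%, about the same. In terms of its length, in rising order of the length of C7-H7 at the transition state: the hydroxymethyl member, 1.24 Å, and the methoxymethyl member, 1.24 Å, about the same; the dimethylamino member, 1.30 Å; the 1-hydroxyethyl member, 1.35 Å. For the forming bond H9-H7, in rising order of the share of its change in bond order that H9-H7 has made at the transition state: the hydroxymethyl member, 21%, and the methoxymethyl member, 21%, and the dimethylamino member, 22%, about the same; the 1-hydroxyethyl member, 30%.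

Inside a single member the bonds can also be compared with one another. At the transition state of the 1-hydroxyethyl member, H9-H7 is less advanced than C9-H9, and at the transition state of the 1-hydroxyethyl member, C9-H9 is further along than C7-H7. In the dimethylamino member the three bonds can be set in a row. At the transition state of the dimethylamino member, C7-H7 is less advanced than C9-H9, and at the transition state of the dimethylamino member, H9-H7 is less advanced than C7-H7.

Last come the charges on the atoms of the ring, with the members side by side. In rising order of the charge on C9 at the transition state: the 1-hydroxyethyl member, -0.27 e; the hydroxymethyl member, -0.23 e, and the methoxymethyl member, -0.23 e, about the same; the dimethylamino member, -0.12 e. On its neighbour C7, in rising order of the charge on C7 at the transition state: the dimethylamino member, 0.13 e, and the hydroxymethyl member, 0.15 e, and the methoxymethyl member, 0.15 e, about the same; the 1-hydroxyethyl member, 0.27 e. Turning to the hydrogens, in rising order of the charge on H9 at the transition state: the 1-hydroxyethyl member, 0.19 e; the dimethylamino member, 0.24 e, and the hydroxymethyl member, 0.24 e, and the methoxymethyl member, 0.24 e, about the same. For the aldehydic hydrogen, in rising order of the charge on H7 at the transition state: the 1-hydroxyethyl member, 0.04 e; the dimethylamino member, 0.11 e; the hydroxymethyl member, 0.16 e, and the methoxymethyl member, 0.16 e, about the same.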